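The problem as it is set. Given the step `C=[C:5](C/[N:4]=[CH:6]\C)[NH2:2]>>C=[C:5]1C[N:4]1[CH:6](C)[NH2:2]`, how high is the barrier, and how long are N2-C6, C5-N4 and C5-N2 at the transition state? The convention is this: unless something else is named, an energy here is an electronic energy at B3LYP-D3/TZVP in the gas phase, and a barrier is counted from the reactant as the data set optimised it on its own. The energies are the RGD1 data set's own, at B3LYP-D3/TZVP; the set assigned the saddle point to this reaction with a trained classifier and reports no path followed from it at a DFT level; bond orders and charges are ours, at B3LYP-D3(BJ)/def2-SVP on the data set's geometries.

I read the structures before anything else. In the reactant `C=[C:5]([NH2:2])C/[N:4]=[CH:6]\C`, C5 carries the amino nitrogen N2 and a terminal methylene group. One methylene carbon links C5 to the imine nitrogen N4. N4 is doubly bonded to C6, and C6 bears a methyl group. In the product `C=[C:5]1C[N:4]1[CH:6](C)[NH2:2]`, C5, that linking carbon and N4 make a three-membered ring. The amino group now stands on C6.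

Which bonds, then? N2-C6 forms. C5-N4 forms and closes the small ring. C5-N2 breaks. C6-N4 drops to a single bond. I commit to that list.

What kind of transition state? The reacting atoms are N2, C6, N4 and C5. They form a ring of four atoms. The amino group is handed from C5 to C6 while N4 takes its place on C5.

Now the guesses that the structures invite. The forecaster reasoned that the amino group makes C5 a poor target for another nitrogen. It reasoned that C5-N4 would therefore be driven by the loss of N2 from the same carbon. The forecaster judged C6 a reasonable place for the amino lone pair to add. It expected C5-N4 to be the shorter and more developed of the two new bonds. The forecaster thought that forging a three-membered nitrogen ring while a carbon-nitrogen bond breaks should cost a great deal of energy.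

How high is the climb? The calculation gives a barrier of 82.8 kcal/mol in electronic energy at B3LYP-D3/TZVP in the gas phase (above the reactant as the data set optimised it on its own). On that number, the blind forecast of 52.0 kcal/mol for the barrier in electronic energy at B3LYP-D3/TZVP in the gas phase (above the reactant as the data set optimised it on its own) came out 30.8 kcal/mol too low.

Where does the product stand? The calculation gives a reaction energy of 26.1 kcal/mol in electronic energy at B3LYP-D3/TZVP in the gas phase (between the molecules of the two sides, each as the data set optimised it on its own). For the way back it gives a reverse barrier of 56.7 kcal/mol in electronic energy at B3LYP-D3/TZVP in the gas phase (above the product as the data set optimised it on its own).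

Now the geometry of the four-atom ring. The calculation puts the saddle point at lengths of 1.51 Å for N2-C6 and 1.81 Å for C5-N4 and 1.83 Å for C5-N2 at the transition state. For the amino nitrogen's new bond, the forecast of 2.05 Å for N2-C6 came out 0.54 Å too long. For the ring-closing bond, the forecast of 1.95 Å for C5-N4 came out 0.14 Å too long, which counts as a hit. I set the two new bonds side by side: C5-N4 at the transition state, 1.81 Å, is longer than N2-C6, 1.51 Å. I set the two bonds at C5 side by side: C5-N4 at the transition state, 1.81 Å, and C5-N2, 1.83 Å, are about the same.

How far has each bond come? I need a definition here: bond orders are Wiberg bond orders in the IAO basis and charges are IAO charges, at B3LYP-D3(BJ)/def2-SVP on the data set's geometries. The calculation gives N2-C6 with a bond order of 0.91 at the transition state and C5-N4 with a bond order of 0.58. The guess that C5-N4 would be the shorter and more developed of the two new bonds did not hold. The breaking bond appears as C5-N2 with a bond order of 0.52, and the former imine bond as C6-N4 with a bond order of 1.04. As shares of the change, N2-C6 stands at 87% of its change in bond order, and C5-N2 stands at 52% of its change in bond order. On the amino group's two bonds: at the transition state, C5-N2 is less advanced than N2-C6. On the position of the whole: the saddle point is late.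

The answer: a barrier of 82.8 kcal/mol in electronic energy at B3LYP-D3/TZVP in the gas phase (above the reactant as the data set optimised it on its own); N2-C6 at 1.51 Å and C5-N4 at 1.81 Å and C5-N2 at 1.83 Å at the transition state.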